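Let us set out the fork. You start both times from the same two molecules, the ring `N#C[C:6]1=[CH:1]C[CH:8]=[CH:4]1` and the alkyne `N#C[C:2]#[CH:3]`. The ring is a five-membered carbocycle with two double bonds and a cyano group on C6. The alkyne carries a cyano group on C2 and a hydrogen on C3. The outer carbons of the ring's two double bonds are C1 and C8, and each of them takes one alkyne carbon.

What differs between the paths? Only which alkyne carbon goes to which ring carbon. On path 1, C1-C3 forms and C8-C2 forms, giving `N#C[C:6]1=[CH:4][C@@H:8]2C[C@H:1]1[CH:3]=[C:2]2C#N`. On path 2, C1-C2 forms and C8-C3 forms, giving `N#C[C:2]1=[CH:3][C@H:8]2[CH:4]=[C:6](C#N)[C@@H:1]1C2`. In both products C6-C4 rises to a double bond, while C1-C6 and C4-C8 each become single and C2-C3 drops from a triple to a double bond. In both paths the reacting atoms form a ring of six atoms at the transition state.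

That leaves you with several open questions. How evenly do the two new bonds close in each path? How high is each barrier? Which product lies deeper?

Take path 1 and look at the geometry of its saddle point. In the optimised structure, C1-C3 at the transition state of path 1, 2.03 Å, is shorter than C8-C2, 2.60 Å. Lengths are one gauge; bond orders are another, and by bond order is meant the Wiberg bond order in the IAO basis, at B3LYP-D3(BJ)/def2-SVP. By that gauge, C1-C3 stands at 43% of its change in bond order at the transition state of path 1, and C8-C2 stands at 19% of its change in bond order. As for the sequence, C1-C3 is further along than C8-C2 at the transition state of path 1.

Now path 2, where the cyano-bearing alkyne carbon meets C1. At its saddle point, C1-C2 at the transition state of path 2, 2.40 Å, is longer than C8-C3, 2.13 Å. How far have these two bonds come? Here C1-C2 stands at 25% of its change in bond order at the transition state of path 2, and C8-C3 stands at 38% of its change in bond order.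

Where along the way do the two saddle points sit? The calculation finds that the transition state is early in both paths.

Now you need energies, and a convention comes with them: unless something else is named, an energy here is an electronic energy at ωB97M-V/def2-TZVP on geometries from B3LYP-D3(BJ)/def2-SVP in the gas phase, and a barrier is counted from the separated molecules. How high are the two barriers from the common zero? Computed side by side, the barrier in electronic energy above the separated molecules at ωB97M-V/def2-TZVP//B3LYP-D3(BJ)/def2-SVP in the gas phase on path 2, 17.8 kcal/mol, and that on path 1, 17.5 kcal/mol, are about the same. And the products? For them, the reaction energy in electronic energy between the separate, relaxed molecules of the two sides at ωB97M-V/def2-TZVP//B3LYP-D3(BJ)/def2-SVP in the gas phase on path 2, -39.2 kcal/mol, and that on path 1, -39.7 kcal/mol, are about the same.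

One further comparison of the two barriers belongs beside these. In the calculation, the barrier in electronic energy above the separated molecules at B3LYP-D3(BJ)/def2-SVP in the gas phase on path 2, 12.7 kcal/mol, is higher than that on path 1, 10.8 kcal/mol.

Now for the gap itself: the barrier in electronic energy above the separated molecules at ωB97M-V/def2-TZVP//B3LYP-D3(BJ)/def2-SVP in the gas phase of path 1 and that of path 2 lie 0.3 kcal/mol apart, which counts as about the same. The verdict comes with it: path 1 and path 2 lie too close to name a winner.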